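The bonds at stake in `C[n:6]1[n:1][n:5][c:9](-c2ccc(-c3cccc([N+](=O)[O-])c3)o2)[n:8]1>>C[N-:6][N+:8]#[C:9]c1ccc(-c2cccc([N+](=O)[O-])c2)o1.[N:1]#[N:5]` are C9-N5 and N6-N1: both break in the same step, and no bond forms between atoms that start apart. The reactant is a neutral molecule built on a five-membered ring of four nitrogen atoms and one carbon atom. Going round that ring, N6 is joined to N1, N1 to N5, N5 to C9, C9 to N8, and N8 back to N6. The two breaking bonds share no atom: one arc of the ring holds N1 and N5, and the other arc holds N6, N8 and C9. N6 carries a methyl group, the one substituent on a ring nitrogen. C9 carries a furan ring, attached through a furan carbon next to the furan oxygen. The other carbon next to that oxygen carries a phenyl ring, whose nitro group stands meta to the furan. Cutting the two bonds takes N1 and N5 out as a pair and opens the ring. N1-N5 becomes a triple bond in a free molecule of dinitrogen. The remaining fragment is an open chain with N6, N8 and C9 in a row. C9-N8 becomes a triple bond, N8 bears a formal positive charge, and N6 bears a formal negative charge. This reaction's class has a card (the numbers of one class's reactions, counted together), which rests on 48 reactions of our own computing; each is, as drawn, a loss of dinitrogen from a 2-substituted tetrazole to a nitrile imine; these reactions all start from a 2-methyltetrazole whose position 5 bears a furan-2-yl ring with a group at its own position 5. Measured from the minimum at the reactant end of the path, every barrier here is an electronic energy at ωB97M-V/def2-TZVP//B3LYP-D3(BJ)/def2-SVP in the gas phase. With 51.4 kcal/mol as their median, eight of ten of the card's barriers fall between 50.6 kcal/mol and 52.1 kcal/mol. On its own members, one left out at a time, the card's estimate errs by 0.5 kcal/mol on the mean and stays within two kcal/mol for 100% of them. The card's estimate for this reaction, made without it, comes to 51.4 kcal/mol. For this reaction the calculation gives a barrier of 51.9 kcal/mol. Among the card's barriers this one lies inside the span that holds eight of ten. The estimate stands 0.5 kcal/mol too low, which is about as large as the 0.5 kcal/mol that the card errs by on the mean. At the saddle point, the card has C9-N5 between 1.80 Å and 1.81 Å in eight of ten reactions and estimates 1.81 Å; calculated: 1.81 Å; the card has N6-N1 between 2.07 Å and 2.13 Å in eight of ten reactions and estimates 2.10 Å; calculated: 2.12 Å.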